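`[F:1][C:3][F:2].CC(C)(c1cccc(F)c1)[C:6]#[CH:8]`

Two bonds have to be made, C3-C8 and C3-C6, and no bond has to be broken outright, as the drawn reaction shows: `[F:1][C:3][F:2].CC(C)(c1cccc(F)c1)[C:6]#[CH:8]>>CC(C)(c1cccc(F)c1)[C:6]1=[CH:8][C@@:3]1([F:1])[F:2]`. The step drawn here, read from left to right, is an addition of a singlet carbene to an alkyne (a cyclopropene forms).

The carbene is `[F:1][C:3][F:2]`: a single carbon, C3, carrying F1 and F2 and nothing else. As drawn it is neutral, has two bonds and bears no hydrogen. The alkyne is `[CH:8]#[C:6]C(C)(C)c1cccc(F)c1`, and its triple bond runs between C6 and C8. C8 is the terminal carbon and bears one hydrogen. C6 is the inner carbon and bears a quaternary carbon. That quaternary carbon holds two methyl groups and a benzene ring, and the ring has one fluorine meta to the point of attachment. The two ends of the alkyne therefore differ: one carries a hydrogen, the other a carbon with three further substituents. The labels stop at C6: the methyl groups, the benzene ring and its fluorine stand unchanged on both sides of the arrow.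

Both new bonds end at C3, and their other ends are the two carbons of the triple bond. C8-C6 stays in place with a changed drawn order: triple on the left of the arrow, double on the right. What is new in the product, `CC(C)([C:6]1=[CH:8][C:3]1([F:1])[F:2])c1cccc(F)c1`, is a three-membered ring of C3, C6 and C8. C3 now bears two ring carbons beside F1 and F2, and it carries no open valence.

Counted from the separated molecules: electronic energies, gas phase, geometries from B3LYP-D3(BJ)/def2-SVP throughout. This step's barrier reads 10.1 kcal/mol at B3LYP/def2-SVP and 5.7 kcal/mol at B3LYP-D3(BJ)/def2-SVP, a move by -4.4 kcal/mol. For that change the class's median is -4.8 kcal/mol over 35 steps computed alike; eight of ten lie between -5.2 kcal/mol and -4.3 kcal/mol; this step lies inside that span. In eight of ten or more of these steps the class's median, added to the barrier at B3LYP/def2-SVP, gave the barrier at B3LYP-D3(BJ)/def2-SVP to within 0.5 kcal/mol: on a next step of the class computed alike allow for that much. On this step itself 10.1 kcal/mol with the median added gives 5.3 kcal/mol, 0.4 kcal/mol from the 5.7 kcal/mol at B3LYP-D3(BJ)/def2-SVP: within that allowance; with nothing added the two barriers lie 4.4 kcal/mol apart; this step is one of the 35 steps counted.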